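Take the reaction as drawn, and look at what sits on the reacting atoms: `Clc1ccc([C:2]#[N+:8][S-:7])cc1.C[C:4]#[CH:6]>>C[c:4]1[c:2](-c2ccc(Cl)cc2)[n:8][s:7][cH:6]1`. What do you see on the left? One partner is a nitrile sulfide, a chain of three atoms: C2 is triply bonded to N8, and N8 is singly bonded to S7. C2 carries a benzene ring with a chlorine para to it. N8 bears a formal plus charge and S7 a formal minus charge, and S7 has no other substituent. The other partner is propyne. Its triple bond joins C4, which carries the methyl group, to C6, which carries a single hydrogen.

Now you compare the two sides atom by atom. What is new on the right? C2 is bonded to C4, and S7 is bonded to C6. The chain and the alkyne are now joined at both ends, so a five-membered ring closes, and the product is an isothiazole. Which way round has propyne added? You can read that off the product: the methyl-bearing C4 stands next to C2 with its chlorophenyl group, while C6, with its hydrogen, stands next to S7. Both C2-C4 and S7-C6 form in the same step. How high is the barrier to this step?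

Each number in a solvent rests on single points at the gas-phase geometries, in electronic energy at B3LYP-D3(BJ)/def2-SVP, and is set against the gas phase; the barrier is counted from the complex of the two partners; up to 0.5 kcal/mol counts as about the same. The calculation gives a barrier of 16.4 kcal/mol in the gas phase. The methyl group on C4 and the chlorophenyl group on C2 keep their bonds across the step. With the conductor-like model, acetonitrile raises the barrier by 1.0 kcal/mol; toluene raises it by 0.5 kcal/mol: the second counts as about the same as in the gas phase. With SMD, acetonitrile raises the barrier by 1.4 kcal/mol; toluene raises it by 1.0 kcal/mol. For each solvent the two continuum models, the conductor-like one and SMD, give barriers within 0.5 kcal/mol of each other. You will find N8 and S7 still bonded to each other in the product, where that bond is part of the ring. Charges are IAO charges. The labelled atoms are C2, N8 and S7 of the chain and C4 and C6 of the alkyne; at them C2-C4 and S7-C6 form, while C2-N8 and C4-C6, each triple as drawn on the left, fall in bond order. Signs aside, the labelled atoms bear about as much charge at the transition state as at the reactant end of the path. Of every 100 steps computed alike whose labelled atoms bear about as much charge, signs aside, at the transition state, acetonitrile in the conductor-like model lowers the barrier in 47, leaves it about the same in 35 and raises it in 18: this step is one of the 18 with the higher barrier; in SMD acetonitrile raises this step's barrier.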